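Take the reaction as drawn and read off what sits on and next to the reacting atoms: `C1CC1[N+:3](=[CH2:1])[O-:8].CC(C)[C:2]#[C:9]C>>CC(C)[C:2]1=[C:9](C)[O:8][N:3](C2CC2)[CH2:1]1`. The step drawn here, read from left to right, is a 1,3-dipolar cycloaddition of a nitrone to an alkyne. What do you find on the nitrone, `[CH2:1]=[N+:3]([O-:8])C1CC1`? Its nitrogen N3 carries a formal positive charge and a cyclopropyl group; it is joined by a double bond to C1, a methylene end with two hydrogens, and by a single bond to O8, which carries a formal negative charge. And on the alkyne, `C[C:9]#[C:2]C(C)C`? You have the triple bond C2-C9, with an isopropyl group on C2 and a methyl group on C9. Which bonds change? Two bonds form: C1-C2 joins the methylene end to the carbon with the isopropyl group, and O8-C9 joins the oxygen to the carbon with the methyl group. C1-N3 drops to a single bond, and C2-C9 is a double bond in the product, `C[C:9]1=[C:2](C(C)C)[CH2:1][N:3](C2CC2)[O:8]1`. That product is a ring of five atoms, C1, C2, C9, O8 and N3, and you find no formal charge on N3 or O8.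

Barriers are told in electronic energy, at B3LYP-D3(BJ)/def2-SVP; barriers are heights above the separated molecules; every structure stays as optimised in the gas phase; a solvent model changes the energy alone. For this step the calculation gives a barrier of 10.1 kcal/mol in the gas phase and of 13.1 kcal/mol in a conductor-like polarizable continuum model of acetonitrile; that makes a shift of +3.0 kcal/mol. Across the 473 steps counted in this class, the median shift of the barrier is +3.8 kcal/mol; eight of ten lie between +2.3 kcal/mol and +5.1 kcal/mol; this step belongs to those counted and lies within that span. For a further step that belongs to this class, the class's rule gives that step's barrier in the conductor-like model of acetonitrile as the one in the gas phase plus 3.8 kcal/mol, the margin being 1.5 kcal/mol, the farthest that the span runs from its median; such a margin leaves the continuum model's own error aside. Carried out on this step, the rule gives 10.1 kcal/mol plus 3.8 kcal/mol, that is 13.9 kcal/mol, and the calculation in the conductor-like model of acetonitrile has 13.1 kcal/mol, and that leaves 0.8 kcal/mol, inside the margin; without the 3.8 kcal/mol of the rule the gap is 3.0 kcal/mol.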